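`COc1c[cH:1][nH:8]n1`

Question: for the shift of H1 from C1 to N8 in `COc1c[cH:1][nH:8]n1`, how high is the barrier at each of the levels applied to one set of optimised structures, and by how much does each differ from the level that gave those structures?

The bonds change inside a ring of three atoms at the saddle point: C1, H1 and N8. C1 and N8 are neighbours in the five-membered ring of the reactant. In `COc1c[cH:1][nH:8]n1` the carbon C1 carries H1, and N8 already carries a hydrogen of its own. The step is `COc1c[cH:1][nH:8]n1>>COC1=N[NH2+:8][C-:1]=C1`. C1-H1 breaks and N8-H1 forms. In the product `COC1=N[NH2+:8][C-:1]=C1` the nitrogen N8 holds two hydrogens and a formal positive charge, and C1 holds none and a formal negative charge. The methoxy group and the other ring nitrogen keep their places.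

Two things are open. How high is the climb to this saddle point? What does the number become when other levels evaluate the same saddle point and minima as single points?

A convention comes before any energy: what follows is electronic energy at B3LYP-D3(BJ)/def2-SVP in the gas phase wherever nothing else is named, with each barrier counted from the minimum at the reactant end of the path.

For the climb itself, keeping the structures of the saddle point and of the minima on both sides as B3LYP-D3(BJ)/def2-SVP gave them, the barrier in electronic energy above the minimum at the reactant end of the path in the gas phase is 87.1 kcal/mol at B3LYP-D3(BJ)/def2-SVP, 87.4 kcal/mol at B3LYP/def2-SVP, 85.2 kcal/mol at M06-2X/def2-TZVP and 83.9 kcal/mol at ωB97M-V/def2-TZVP.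

The reaction energies belong in a paragraph of their own. The geometry's own level yields a reaction energy in electronic energy between the minima at the two ends of the path at B3LYP-D3(BJ)/def2-SVP in the gas phase that comes to 69.3 kcal/mol. With the dispersion term left out, the calculation finds a reaction energy in electronic energy between the minima at the two ends of the path at B3LYP/def2-SVP//B3LYP-D3(BJ)/def2-SVP in the gas phase that comes to 69.7 kcal/mol. The third level returns a reaction energy in electronic energy between the minima at the two ends of the path at M06-2X/def2-TZVP//B3LYP-D3(BJ)/def2-SVP in the gas phase that comes to 65.5 kcal/mol. The fourth has a reaction energy in electronic energy between the minima at the two ends of the path at ωB97M-V/def2-TZVP//B3LYP-D3(BJ)/def2-SVP in the gas phase that comes to 63.5 kcal/mol.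

Now the shifts of the barrier against the geometry's own level, in the same order of levels. To begin, in electronic energy in the gas phase, the change from B3LYP-D3(BJ)/def2-SVP to B3LYP/def2-SVP//B3LYP-D3(BJ)/def2-SVP moves the barrier, counted from the minimum at the reactant end of the path, by 0.3 kcal/mol, which counts as about the same. Next, in electronic energy in the gas phase, the change from B3LYP-D3(BJ)/def2-SVP to M06-2X/def2-TZVP//B3LYP-D3(BJ)/def2-SVP lowers the barrier, counted from the minimum at the reactant end of the path, by 2.0 kcal/mol. Finally, in electronic energy in the gas phase, the change from B3LYP-D3(BJ)/def2-SVP to ωB97M-V/def2-TZVP//B3LYP-D3(BJ)/def2-SVP lowers the barrier, counted from the minimum at the reactant end of the path, by 3.2 kcal/mol.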